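The ring in which the bonds change has five atoms, and the drawn reaction shows them all: `C[N-:7][N+:2]#[C:8]c1ccc(C#N)cc1.N#CC[N:5]=[CH2:6]>>C[N:7]1[N:2]=[C:8](c2ccc(C#N)cc2)[N:5](CC#N)[CH2:6]1`. N7, N2 and C8 belong to `C[N-:7][N+:2]#[C:8]c1ccc(C#N)cc1`, while N5 and C6 belong to the second partner, `[CH2:6]=[N:5]CC#N`. Reading the drawing, C8-N5 is a new bond and N7-C6 is a new bond, and these two close the ring. N5-C6 drops to a single bond and N2-C8 drops from a triple to a double bond in the same step.

One thing is swapped between the two reactions: the group on N5. In the reaction above it is cyanomethyl. In the other reaction, `C[N-:7][N+:2]#[C:8]c1ccc(C#N)cc1.FC(F)(F)[N:5]=[CH2:6]>>C[N:7]1[N:2]=[C:8](c2ccc(C#N)cc2)[N:5](C(F)(F)F)[CH2:6]1`, it is trifluoromethyl, and the partner is `[CH2:6]=[N:5]C(F)(F)F`. Everything else stays put. The group sits directly on an atom that picks up a new bond, right at the ring and not out on the edge of the molecule, and C6 is next door to that atom.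

What I want to know is plain. What does this swap do to the height of the barrier? Which of the two new bonds changes at the transition state, the one on N5, the one at C6, or both? Where does the charge sit, and does the end point of the step move?

Barrier comes first. Unless something else is named, barriers are counted from the separated molecules and given in electronic energy, in the gas phase, at ωB97M-V/def2-TZVP//B3LYP-D3(BJ)/def2-SVP. The calculation finds that going from the trifluoromethyl member to the cyanomethyl member raises the barrier in electronic energy above the separated molecules at ωB97M-V/def2-TZVP//B3LYP-D3(BJ)/def2-SVP in the gas phase by 3.7 kcal/mol, from -4.3 kcal/mol to -0.6 kcal/mol.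

Next, the two transition states, one bond at a time. The charges are IAO charges and the bond orders are of Wiberg's kind, in the IAO basis, at B3LYP-D3(BJ)/def2-SVP. The transition state is early in both members.

The group hangs on N5, and N5 gets its new bond from C8. How long is C8-N5 in each structure? In the optimised structures, C8-N5 at the transition state of the cyanomethyl member, 2.22 Å, is shorter than that bond at the transition state of the trifluoromethyl member, 2.38 Å. Then comes the bond at the other end of the ring, at C6. What about N7-C6? N7-C6 at the transition state of the cyanomethyl member, 2.35 Å, is longer than that bond at the transition state of the trifluoromethyl member, 2.17 Å.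

Inside each structure the two distances can be set against each other. For the cyanomethyl member, N7-C6 at the transition state of the cyanomethyl member, 2.35 Å, is longer than C8-N5, 2.22 Å, and C8-N5 and N7-C6 are about equally far along at the transition state of the cyanomethyl member. For the trifluoromethyl member, N7-C6 at the transition state of the trifluoromethyl member, 2.17 Å, is shorter than C8-N5, 2.38 Å.

Now the charges, again starting at the atom that carries the group. At the transition states, the charge on N5 at the transition state of the cyanomethyl member, -0.29 e, is more positive than that at the transition state of the trifluoromethyl member, -0.38 e. Next door on C6, the charge on C6 at the transition state of the cyanomethyl member, -0.11 e, is more negative than that at the transition state of the trifluoromethyl member, -0.08 e. On the other partner, the charge on C8 at the transition state of the trifluoromethyl member, 0.11 e, is more positive than that at the transition state of the cyanomethyl member, 0.07 e, and the charge on N7 at the transition state of the trifluoromethyl member, -0.21 e, and that at the transition state of the cyanomethyl member, -0.22 e, are about the same.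

And where does the step end, once the ring is made? In the calculation, the reaction energy in electronic energy between the separate, relaxed molecules of the two sides at ωB97M-V/def2-TZVP//B3LYP-D3(BJ)/def2-SVP in the gas phase for the trifluoromethyl member, -66.5 kcal/mol, and that for the cyanomethyl member, -66.9 kcal/mol, are about the same.

A second pair of computed barriers comes from the method used for the geometries: the barrier in electronic energy above the separated molecules at B3LYP-D3(BJ)/def2-SVP in the gas phase for the cyanomethyl member, -4.9 kcal/mol, is higher than that for the trifluoromethyl member, -6.9 kcal/mol.

Which distance at the transition state goes with the lower barrier in this pair?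

In this pair the lower barrier in electronic energy above the separated molecules at ωB97M-V/def2-TZVP//B3LYP-D3(BJ)/def2-SVP in the gas phase goes with the shorter N7-C6 distance at the transition state.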